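`CC(C)O[C@H:1]1[CH2:4][C@@H:9]2[CH:7]=[CH:8][C@H:5]1[CH:2]=[CH:3]2>>CC(C)O[CH:1]=[CH2:4].[cH:9]1[cH:7][cH:8][cH:5][cH:2][cH:3]1`

`O=C(C(F)(F)F)[C@@H:1]1[CH2:4][C@@H:9]2[CH:7]=[CH:8][C@H:5]1[CH:2]=[CH:3]2>>O=C(C(F)(F)F)[CH:1]=[CH2:4].[cH:9]1[cH:7][cH:8][cH:5][cH:2][cH:3]1`

As drawn, from left to right, either reaction is a retro-Diels-Alder loss of an alkene from a bicyclooctadiene to an arene.

The isopropoxy member and the trifluoroacetyl member differ in one group, the one on C1. In the isopropoxy member, C1 carries an oxygen that links it to an isopropyl group; in the trifluoroacetyl member, C1 carries a carbonyl carbon that bears a trifluoromethyl group. The rest of the reactant is the same in both. The bridgehead carbons C5 and C9 are joined by three two-carbon bridges: C1-C4, with single bonds throughout, and C2-C3 and C7-C8, each drawn as a double bond. In both reactions two bonds break, C9-C4 and C5-C1, and no bond forms between atoms that were apart in the reactant. C1-C4 rises to a double bond. The changed group stands directly on C1, an atom that loses a bond, and C4, the other alkene carbon, bears only hydrogens. The carbons C9, C7, C8, C5, C2 and C3 end up as benzene, the common product. The second product is the alkene of C1 and C4, with C4 as its methylene end and the isopropoxy or trifluoroacetyl group on C1.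

Either member's barrier starts from the reactant at its lowest located minimum; which barrier is the lower is said only for gaps over 1.0 kcal/mol; the numbers compared are barriers at B3LYP-D3(BJ)/def2-SVP in the gas phase; both kinds of energy are computed on one set of geometries, optimised at B3LYP-D3(BJ)/def2-SVP, with the harmonic frequencies from there; a free energy here means 298.15 K and an ideal gas at 1 atm for every molecule.

The isopropoxy member's barrier stands at 27.2 kcal/mol and the trifluoroacetyl member's at 18.2 kcal/mol in electronic energy; the trifluoroacetyl member's is the lower by 9.0 kcal/mol.

The isopropoxy member comes to a barrier of 24.1 kcal/mol in free energy, the trifluoroacetyl member to one of 16.0 kcal/mol: the two lie 8.1 kcal/mol apart, and the trifluoroacetyl member has the lower barrier.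

The isopropoxy member's barrier moves by -3.1 kcal/mol from electronic energy to free energy, the trifluoroacetyl member's by -2.2 kcal/mol; with its sign, as the trifluoroacetyl member's barrier less the isopropoxy member's, the gap reads -9.0 kcal/mol and then -8.1 kcal/mol: a move of 0.9 kcal/mol.

Among 130 counted pairs that 110 reactions of the class form, a gap moves by 0.2 kcal/mol in the median where a barrier moves by 2.9 kcal/mol (sizes alone), and by 0.6 kcal/mol or less in eight pairs of ten; of the 61 pairs with a called gap in electronic energy the order is the same in free energy for 60, the other way round for none and too close to call for 1; the class's count takes in this pair too.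

If a further pair of this class is in question, the gap in electronic energy carries over to free energy as it is, within 0.6 kcal/mol in eight cases of ten; a single barrier is another matter: its median move, 2.9 kcal/mol, is at least twice the gap's, 0.2 kcal/mol; these numbers are on the change of the kind of energy alone, not on how true the harmonic treatment is.

For this pair the gap's move is 0.9 kcal/mol: beyond the 0.6 kcal/mol that covers eight cases of ten; the trifluoroacetyl member has the lower barrier in electronic energy and in free energy alike: the order holds.

How often such an estimate holds was counted on some computed cases of the class; for further cases it may hold less often.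

The electronic barriers are better taken from ωB97M-V/def2-TZVP, which on the same geometries gives 35.3 kcal/mol for the isopropoxy member and 26.8 kcal/mol for the trifluoroacetyl member.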